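Note to self on one pair of ethers. Read the drawn structures: the phenoxy member is `C/[CH:2]=[CH:6]/[CH2:5][O:4]/[CH:7]=[CH:9]/Oc1ccccc1` and the cyclopropyl member is `C/[CH:2]=[CH:6]/[CH2:5][O:4]/[CH:7]=[CH:9]/C1CC1`. In both, O4 joins C5 to C7, C7 is double-bonded to C9, and C2 carries a methyl group and is double-bonded to C6. The one change is the group on C9: a phenoxy group in one, a cyclopropyl ring in the other. The reaction as drawn, phenoxy case: `C/[CH:2]=[CH:6]/[CH2:5][O:4]/[CH:7]=[CH:9]/Oc1ccccc1>>C[C@H:2]([CH:6]=[CH2:5])[C@@H:9](Oc1ccccc1)[CH:7]=[O:4]`. C9-C2 forms and O4-C5 breaks, so the change sits right on a reacting atom. C7-O4 and C5-C6 rise to double bonds, and C9-C7 and C2-C6 drop to single bonds. At the transition state the reacting atoms form a ring of six atoms, a boat in both members.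

The forecaster reasoned that C9 would gather negative charge and radical-like character in the transition state. It reasoned that a cyclopropyl group on C9 would stabilise such character. The forecaster assumed that the ring would conjugate only weakly with the double bond in the reactant, and that little would be lost on reaching the transition state. For the phenoxy member, the oxygen lone pairs should stabilise the reactant, with O4 acting on the same double bond. Those lone pairs would then sit next to a carbon gathering negative charge, and that should raise the barrier. The aryl group might also twist awkwardly in the boat. The forecaster concluded that the cyclopropyl member would have the lower barrier, and it guessed the size of the gap.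

Unless something else is named, an energy here is an electronic energy at ωB97M-V/def2-TZVP on geometries from B3LYP-D3(BJ)/def2-SVP in the gas phase and a barrier is counted from the reactant at its lowest located minimum. As to the order of the two barriers, the blind forecast that the cyclopropyl member would have the lower barrier does not hold: the barrier in electronic energy above the reactant at its lowest located minimum at ωB97M-V/def2-TZVP//B3LYP-D3(BJ)/def2-SVP in the gas phase for the phenoxy member, 33.4 kcal/mol, is lower than that for the cyclopropyl member, 35.6 kcal/mol. The blind forecast of 2.5 kcal/mol for the gap by which the cyclopropyl member would lie below the other, both barriers taken in electronic energy above the reactant at its lowest located minimum at ωB97M-V/def2-TZVP//B3LYP-D3(BJ)/def2-SVP in the gas phase, came out 4.7 kcal/mol too large. Set side by side in the calculation, the barrier in electronic energy above the reactant at its lowest located minimum at ωB97M-V/def2-TZVP//B3LYP-D3(BJ)/def2-SVP in the gas phase of the phenoxy member lies 2.2 kcal/mol below that of the cyclopropyl member.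

Now the transition states. The bond orders are of Wiberg's kind, in the IAO basis and the charges are IAO charges, at B3LYP-D3(BJ)/def2-SVP. The varied group stands on C9. The bond to ask about is C9-C2, then O4-C5. At the transition state of the phenoxy member, O4-C5 is further along than C9-C2, and at the transition state of the cyclopropyl member, O4-C5 is further along than C9-C2. Across the pair, the two members are about the same in the mean share of their change in bond order that the two forming and breaking bonds have made, the charge on O4, the charge on C5, the charge on C2 and the synchronicity, all at the transition state. On the path as a whole, the transition state is central in both members. Now C9 itself: the charge on C9 at the transition state of the phenoxy member, -0.01 e, is more positive than that at the transition state of the cyclopropyl member, -0.18 e. At the end of the step, the reaction energy in electronic energy between the reactant and the product, each at its lowest located minimum at ωB97M-V/def2-TZVP//B3LYP-D3(BJ)/def2-SVP in the gas phase for the cyclopropyl member, -15.7 kcal/mol, is higher than that for the phenoxy member, -19.5 kcal/mol. One thing to keep for later, from the geometry calculations: the barrier in electronic energy above the reactant at its lowest located minimum at B3LYP-D3(BJ)/def2-SVP in the gas phase for the cyclopropyl member, 28.6 kcal/mol, is higher than that for the phenoxy member, 25.8 kcal/mol.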